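`[Pd+:6]<-1([C@H:2](C(OC)=O)[CH2:3]c2n(c3c(c(Br)c(c(c3n2)Br)Br)Br)C)<-[n:5]2c(cccc2)C2OCC(C)([N:4]1=2)C>>[PdH+:6]<-1<-2(<-[CH:2](=[CH:3]2c2n(C)c3c(n2)c(c(c(Br)c3Br)Br)Br)C(OC)=O)<-[n:5]2ccccc2C2OCC(C)([N:4]1=2)C` Start at the far end of the drawing, with a benzene ring carrying four bromine atoms, fused to a five-membered ring with two nitrogens, one of which bears a methyl group. The carbon between those nitrogens is bonded to C3, which holds H3 and is bonded to C2. C2 carries a methyl ester and sits directly on Pd6, where the walk ends. At the start Pd6 carries a pyridine-oxazoline. N5 lies in the six-membered ring and N4 in the five-membered ring, whose carbon beside N4 carries two methyl groups. The step is the loss of a beta hydrogen from a cationic palladium alkyl to the metal. As drawn, Pd6-H3 forms, and C3-H3 breaks; C3 joins Pd6 as part of the bound alkene. The coordinates and energies were obtained with the neural network potential OrbMol v2. The drawing omits it, but at the start H3 and C3 are already held by Pd6, an agostic contact. At the start C2 stands across Pd6 from N5, at the end the former H3 from N4, and no rearranged form was examined. In the end form, C2 and C3 each keep one hydrogen, with the ester on C2 and the fused ring on C3. At the end the two groups on the bound alkene stand on opposite sides of the double bond. The system bears one positive charge, with no counterion.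

The forecaster saw a note on the starting form, the drawing and the kind of step, and no number. It reasoned that the side-on hold on the C3-H3 bond had already paid for much of the approach, leaving only a short, low motion that stretched that bond and swung H3 onto Pd6. It took C2, with its ester, as a weakly donating carbon whose bond to Pd6 would give way slowly, and it judged N4 a fair partner across from the incoming hydride. It saw the new alkene as electron-poor, flanked by the ester and the brominated ring and bulky around C3, and therefore as a weak donor to the metal. It put the product somewhat uphill, with the transition state only slightly above it, late on a flat surface. At that point it pictured H3 almost fully on Pd6 and the C3-H3 bond heavily stretched.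

Now the calculation. OrbMol v2 aims to copy ωB97M-V/def2-TZVPD, and a small network trained at that level on similar steps corrected the electronic energies. Energies first, then the geometry. Barriers start from the starting form, in gas-phase electronic energy. The step has to clear a 7.4 kcal/mol barrier. A single initial conformer stands behind the barrier. On the barrier the forecaster said 6.0 kcal/mol, which is 1.4 kcal/mol too low. The step ends 5.6 kcal/mol above its start. The guess for the end minus the start, 4.0 kcal/mol, turned out 1.6 kcal/mol too low. In one direction, forward or back, the barrier is near the error of the method. The electronic energies hold no zero-point energy, while a hydrogen moves in this step.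

Next, the frame around the metal. In the first minimum Pd6-C3 is 2.23 Å, at the transition state 2.19 Å. Pd6-C2 comes to 2.08 Å at the transition state, against 2.01 Å in the first minimum and 2.15 Å in the second minimum. C2-C3 goes from 1.49 Å through 1.41 Å in the transition state to 1.37 Å. Pd6-N4 goes from 2.06 Å through 2.15 Å in the transition state to 2.20 Å, and Pd6-N5 moves from 2.15 Å through 2.13 Å in the transition state to 2.09 Å. At the transition state the angle C2-Pd6-N4 comes to 102°; it is 111° in the first minimum and 96° in the second minimum. Last, the two bonds that carry the hydrogen across. C3-H3 is 1.20 Å in the first minimum and 1.72 Å at the transition state. For C3-H3 at the saddle the guess stood at 1.50 Å, 0.22 Å too short. Pd6-H3 moves from 1.54 Å at the saddle to 1.51 Å in the second minimum. For Pd6-H3 at the saddle the forecast was 1.61 Å, 0.07 Å too long.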